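`CC[S@@+:7]([CH-:3]C)[CH2:9][CH3:8]`

Sulfur S7 carries a formal positive charge and the carbon next to it, C3, a formal negative charge and a methyl group; an ethyl group sits on S7 through C9, and the end carbon of that group, C8, bears the hydrogen H8. The reaction as drawn is `CC[S@@+:7]([CH-:3]C)[CH2:9][CH3:8]>>CC[S:7][CH2:3]C.[CH2:9]=[CH2:8]`.

The step drawn here, read from left to right, is an alpha',beta elimination of a free sulfonium ylide over five centres, the ylide carbon taking the beta hydrogen, giving an alkene and a sulfide.

On the left stands one molecule, the sulfonium ylide `C[CH-:3][S+:7](CC)[CH2:9][CH3:8]`; on the right stand two, diethyl sulfide `CC[S:7][CH2:3]C` and ethene `[CH2:9]=[CH2:8]`. H8-C3 is the one new bond on the product side. H8-C8 and C9-S7 are gone. C8-C9 rises to a double bond, the one in ethene. C3 ends up as a neutral methylene carbon in an ethyl group of the sulfide, and S7 as a neutral sulfide sulfur, with both formal charges gone. S7 is drawn with a stereo mark in the ylide only because the atom labels tell its two ethyl groups apart; it is not a stereocentre there or in the sulfide.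

Both reaction energies are taken between the separate, relaxed molecules of the two sides, the reactant side's energy being taken off the product side's; the class is one in which one molecule becomes two; the level is B3LYP-D3(BJ)/def2-SVP in the gas phase, for geometries and harmonic frequencies too. The correction of this step is -1.0 kcal/mol: its reaction energy is -30.0 kcal/mol in electronic energy and -31.0 kcal/mol with zero-point energy. Zero-point energy is what vibrations hold even at absolute zero; two molecules made from one have fewer vibrations together than the one had. Over all 8,144 computed steps in which one molecule becomes two, whatever their class, none larger than 24 non-hydrogen atoms, around a median of -3.8 kcal/mol, four in five of the corrections lie from -5.0 kcal/mol to -2.4 kcal/mol; for a step whose class is not counted, that gives: electronic reaction energy less 3.8 kcal/mol, margin 1.4 kcal/mol. Within the class, over 50 counted steps, the correction has its median at -1.2 kcal/mol; -1.7 kcal/mol to -1.0 kcal/mol holds four of five; the step told here stands at the upper end of that range. The finer rule puts the reaction energy with zero-point energy of a further step of the class at its electronic reaction energy less 1.2 kcal/mol, margin 0.5 kcal/mol, as far as that range reaches from the median; what the margin covers is the correction's spread, not the error of a reaction energy. Worked on this step, the rule by the count of molecules gives -33.8 kcal/mol; computed: -31.0 kcal/mol; 2.8 kcal/mol apart, outside the count's margin of 1.4 kcal/mol. By the class's rule the estimate is -30.0 kcal/mol less 1.2 kcal/mol, or -31.2 kcal/mol: a gap of 0.2 kcal/mol to the computed -31.0 kcal/mol, inside that rule's margin of 0.5 kcal/mol; the nearer estimate is the class's.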